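How high is the barrier of this step, and is there one number for it?

Start from the drawing: `COC(=O)[N-:2]/[N+:1](C)=[N:8]/C.CO[C:9]#[C:6]C>>COC(=O)[N:2]1[N:1](C)[N:8](C)[C:6](C)=[C:9]1OC`. N2 carries the formal negative charge and the methoxycarbonyl group. N1, next to it, carries the formal positive charge and a methyl group, and N8, at the other end of the nitrogen chain, bears a methyl group. On the alkyne, C9 bears the methoxy group and C6 bears a methyl group. The step drawn here, read from left to right, is a 1,3-dipolar cycloaddition of an azimine to an alkyne. Two bonds form, N8-C6 and N2-C9, and they close a five-membered ring. N8-N1 drops to a single bond, and C6-C9, a triple bond as drawn, ends as a double bond.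

What would one expect from these structures alone? The forecaster reasoned that the dipole was reactive, with a weak nitrogen-nitrogen pi bond and a small gap between its frontier orbitals. It judged the alkyne to be activated and strongly polarised. The matched polarity should give a fairly low barrier. The forecaster thought that the ester on N2 would drain some nucleophilicity and keep the barrier from being very small. For the overall energy, the forecaster reasoned that two pi bonds would be traded for two nitrogen-carbon sigma bonds. It expected the charge separation to be quenched and the step to be strongly downhill. It thought that lost conjugation between alkyne and oxygen should temper this slightly, but that premise is mistaken, as the oxygen stays conjugated with the C6-C9 double bond in the drawn product.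

Now we must fix what kind of number we mean. Barriers are counted from the separated molecules; unless something else is named they are given in electronic energy, in the gas phase, at ωB97M-V/def2-TZVP//B3LYP-D3(BJ)/def2-SVP. On that convention the calculation gives a barrier of 12.9 kcal/mol in electronic energy above the separated molecules at ωB97M-V/def2-TZVP//B3LYP-D3(BJ)/def2-SVP in the gas phase. The blind forecast of 14.0 kcal/mol for the barrier in electronic energy above the separated molecules at ωB97M-V/def2-TZVP//B3LYP-D3(BJ)/def2-SVP in the gas phase was 1.1 kcal/mol too high, which counts as a hit.

Yet one saddle point carries several correct numbers. Here is the first comparison: with the saddle point and the minima on both sides kept as optimised at B3LYP-D3(BJ)/def2-SVP, the barrier in electronic energy above the separated molecules in the gas phase comes to 5.7 kcal/mol at B3LYP-D3(BJ)/def2-SVP, 15.0 kcal/mol at B3LYP/6-31G(d), 11.1 kcal/mol at PBE0-D3(BJ)/def2-TZVP, 12.8 kcal/mol at ωB97X-D/6-311+G(d,p) and 12.9 kcal/mol at ωB97M-V/def2-TZVP. Each can also be set against the level that made the geometries. In electronic energy in the gas phase, the change from B3LYP-D3(BJ)/def2-SVP to B3LYP/6-31G(d)//B3LYP-D3(BJ)/def2-SVP raises the barrier, counted from the separated molecules, by 9.4 kcal/mol. Next, in electronic energy in the gas phase, the change from B3LYP-D3(BJ)/def2-SVP to PBE0-D3(BJ)/def2-TZVP//B3LYP-D3(BJ)/def2-SVP raises the barrier, counted from the separated molecules, by 5.4 kcal/mol. Then, in electronic energy in the gas phase, the change from B3LYP-D3(BJ)/def2-SVP to ωB97X-D/6-311+G(d,p)//B3LYP-D3(BJ)/def2-SVP raises the barrier, counted from the separated molecules, by 7.2 kcal/mol.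

The surroundings come last, with two continuum models for each of two solvents. Going from the gas phase to a conductor-like polarizable continuum model of toluene at B3LYP-D3(BJ)/def2-SVP, in electronic energy, raises the barrier, counted from the separated molecules, by 2.9 kcal/mol, and going from the gas phase to the SMD (solvation model based on density) continuum model of toluene at B3LYP-D3(BJ)/def2-SVP, in electronic energy, raises the barrier, counted from the separated molecules, by 2.3 kcal/mol. Likewise, going from the gas phase to a conductor-like polarizable continuum model of acetonitrile at B3LYP-D3(BJ)/def2-SVP, in electronic energy, raises the barrier, counted from the separated molecules, by 5.3 kcal/mol, and going from the gas phase to the SMD (solvation model based on density) continuum model of acetonitrile at B3LYP-D3(BJ)/def2-SVP, in electronic energy, raises the barrier, counted from the separated molecules, by 4.9 kcal/mol.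

Where does the step lead? The step has a reaction energy of -52.7 kcal/mol in electronic energy between the minima at the two ends of the path at ωB97M-V/def2-TZVP//B3LYP-D3(BJ)/def2-SVP in the gas phase. It also has a reaction energy of -50.3 kcal/mol in electronic energy between the minima at the two ends of the path at B3LYP-D3(BJ)/def2-SVP in the gas phase. The calculation adds a reaction energy of -69.7 kcal/mol in electronic energy between the separate, relaxed molecules of the two sides at ωB97M-V/def2-TZVP//B3LYP-D3(BJ)/def2-SVP in the gas phase. The blind forecast of -55.0 kcal/mol for the reaction energy in electronic energy between the separate, relaxed molecules of the two sides at ωB97M-V/def2-TZVP//B3LYP-D3(BJ)/def2-SVP in the gas phase was 14.7 kcal/mol too high.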